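`[CH:6]#[N+:8][O-:2].O=C1CC[CH:9]=[C:1]1Br`

Two bonds have to be made here: C6-C9 forms and O2-C1 forms, in the same step, and each of them ties one molecule to the other. To make room for them, C9-C1 drops to a single bond, and C6-N8 goes from a triple bond to a double bond. No atom leaves: everything in the two starting materials ends up in the product.

One molecule is `[CH:6]#[N+:8][O-:2]`, a chain of three heavy atoms, C6, N8 and O2. C6 carries one hydrogen and N8 a formal positive charge, while O2 carries a formal negative charge. There is no other substituent on this chain.

The other molecule is `O=C1CC[CH:9]=[C:1]1Br`, a ring of five carbon atoms with one ketone carbonyl in it. Its double bond runs between C1 and C9. C1 carries a bromine atom and stands right next to the carbonyl carbon. C9 carries one hydrogen and is joined to a ring methylene group, and a second methylene group links that one to the carbonyl carbon. So the carbon end of the three-atom chain goes to the alkene carbon with the hydrogen, and the oxygen end goes to the alkene carbon with the bromine.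

The product is `O=C1CC[C@@H:9]2[CH:6]=[N:8][O:2][C@:1]12Br`, with two rings sharing one edge. The carbon ring remains, with its carbonyl and both methylene groups in their old places. The new ring has five atoms: three carbons, one nitrogen and one oxygen. Going round it from C1, one meets C9, C6, N8 and O2. The bromine stays on C1, whose four neighbours are now the bromine, O2, C9 and the carbonyl carbon. C9 has its hydrogen, C6, C1 and a methylene group. C6 keeps its one hydrogen. The product as drawn carries no formal charges, and it has a defined configuration at C1 and C9.

As drawn, this reaction is a 1,3-dipolar cycloaddition of a nitrile oxide to an alkene; a card of that class is counted over 34 such reactions that we have computed ourselves, each with a path that joins its two ends; all of them pair a nitrile oxide with a cyclic enone, and have 10 to 12 non-hydrogen atoms in all. Energies are electronic energies at ωB97M-V/def2-TZVP//B3LYP-D3(BJ)/def2-SVP in the gas phase; a barrier counts from the separated molecules. The card's median barrier is 12.2 kcal/mol, and eight of ten of its barriers lie between 8.8 kcal/mol and 15.0 kcal/mol. Tried on its own members, each left out in turn, the median of the others misses the calculated barrier by 2.3 kcal/mol on the mean; 41% of these estimates lie within two kcal/mol. Made without this reaction, the estimate is 12.0 kcal/mol. Its calculated barrier is 16.1 kcal/mol. Against the card's middle eight tenths this barrier lies over the span's upper end. The estimate missed by 4.1 kcal/mol, too low; that is larger than the card's mean error of 2.3 kcal/mol. At the saddle point, for C6-C9 eight of ten of the card's reactions have 2.11 Å to 2.26 Å, the card estimates 2.21 Å, and the calculation gives 2.09 Å; for O2-C1 eight of ten of the card's reactions have 2.16 Å to 2.56 Å, the card estimates 2.30 Å, and the calculation gives 2.53 Å. As judged by how far its bonds have changed, the saddle point is early.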